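Here is a carbonyl carbon with an ethyl group on it, and right next to it a carbodiimide: `C[CH2:3][C:5](=O)[N:1]=[C:2]=N>>[H]/N=[C:2](/[N:1]=[C:5]=O)[CH2:3]C`. The steps of its class are taken from two public data sets and computed anew: those in which the same pattern of bonds between the same elements forms, breaks and changes in order.

The reactant is an acylated carbodiimide. C5 is the carbonyl carbon: it bears a doubly bonded oxygen, the methylene carbon C3 of the ethyl group, and N1 by a single bond. N1 carries no hydrogen; it is joined to C5 on one side and by a double bond to C2 on the other. C2 is the central carbon of the carbodiimide, with two double bonds, one to N1 and one to the terminal nitrogen, and that terminal nitrogen bears one hydrogen. The methyl end of the ethyl group stays on C3, and neither the oxygen nor the terminal nitrogen changes its partner.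

The ethyl group changes carbon. C3-C5 breaks and C3-C2 forms, so the group ends up on the carbodiimide carbon, across N1 from where it began. In the same step C5-N1 rises to a double bond and N1-C2 drops to a single bond. No atom is lost or gained, and the reactant and the product are isomers. At the saddle point the reacting atoms form a ring of four atoms: C3, C5, N1 and C2. What is new in the product is an isocyanate and an imine: C5 now has two double bonds, to its oxygen and to N1, and C2 bears the ethyl group, N1 by a single bond, and the hydrogen-bearing nitrogen by a double bond.

Geometries from B3LYP-D3(BJ)/def2-SVP; on them electronic energies in the gas phase, barriers from the minimum at the reactant end of the path. At B3LYP/def2-SVP this step's barrier is 66.4 kcal/mol, at B3LYP-D3(BJ)/def2-SVP 65.7 kcal/mol: a move by -0.7 kcal/mol. Its class, 135 steps computed alike, has a median of -0.6 kcal/mol for that change, with eight of ten from -1.4 kcal/mol to +0.3 kcal/mol: this step lies inside that span. For a next step of this class computed alike: add the class's median to the barrier at B3LYP/def2-SVP and allow for 0.9 kcal/mol: in eight of ten or more of these steps the sum lay that near the barrier at B3LYP-D3(BJ)/def2-SVP. For this step too the sum came within the allowance: 65.8 kcal/mol, 0.1 kcal/mol from its barrier at B3LYP-D3(BJ)/def2-SVP; taken as it is, the barrier at B3LYP/def2-SVP misses that at B3LYP-D3(BJ)/def2-SVP by 0.7 kcal/mol; this step is itself among the 135 steps counted.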